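The forecaster could see the drawn structures and the list of bonds that change. It could see no energy, no distance and no bond order from the calculation. The step as drawn is `CC(C)(C)O[C@@:3](Oc1ccccc1)([N@@H+:1]1C[C@@H]2C[C@@H]2[C@H]1C(=O)N1[C@H](C#N)C[C@@H]2C[C@@H]21)[O-:11].c1c[c:8]([nH:5]cc1)=[O:4]>>CC(O[C@:3](Oc1ccccc1)([OH:11])[N:1]1C[C@@H]2C[C@@H]2[C@H]1C(=O)N1[C@@H](C[C@H]2[C@@H]1C2)C#N)(C)C.[n:5]1cccc[c:8]1[OH:4]`. The change drawn is a proton relay by way of 2-pyridone that turns a zwitterionic tetrahedral adduct into the neutral form.

Start with what the drawing itself offers, as you would with any scheme on the board. In the substrate, C3 carries a tert-butoxy group, a phenoxy group, the oxygen O11 and the ring nitrogen N1. O11 has a negative charge. N1 has a positive charge and holds H1. The pyridone is a six-membered ring. In it, N5 holds H5 and C8 bears O4. Two bonds form, O11-H5 and H1-O4. Two bonds break, N1-H1 and N5-H5. In the products, N1 is a neutral amine nitrogen, O11 holds the former H5, and O4 holds the former H1 on the hydroxypyridine.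

The forecaster judged that the substrate should be very unstable as a charge-separated species. It reasoned that N1 should be a strongly acidic centre and O11 a strongly basic one. It expected that neutralising both charges would release far more energy than the change of tautomer would cost. The forecaster pictured both protons as polarised in the reactants, and it expected a low barrier. For the transition state, the forecaster reasoned that O11 should be the strongest driving force, so that H5 would come off N5 first. It expected a clearly stretched N5-H5 bond. The forecaster also pictured H1 as mostly on N1 at that point, with H1-O4 a short contact and not yet a true bond.

Now for the calculation. The energies and structures were computed with OrbMol v2, which is a neural network potential. For the energies here, the measure is gas-phase free energy (298 K and 1 atm, low modes treated after Grimme), from the minimum at the start of the path; in that minimum the molecules lie together as a single complex.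

The energy balance of the step comes to a reaction energy of -1.7 kcal/mol from the first minimum to the last, with the products still together as one complex. The step itself has a barrier of 2.0 kcal/mol, and the blind forecast of 3.0 kcal/mol for the barrier turned out 1.0 kcal/mol too high. One conformer and arrangement of the partners was followed, and a lower one may exist.

Next come the bonds. GFN2-xTB yielded the bond orders, of Wiberg's kind.

Take H5. The reactants show an N5-H5 length of 1.04 Å at the path's reactant end, and the saddle point shows N5-H5 at 1.12 Å at the transition state. The guess of 1.25 Å for N5-H5 proved 0.13 Å too long. On the oxygen side of this proton, the saddle point has O11-H5 of length 1.40 Å at the saddle point, and the products have O11-H5 measuring 1.00 Å at the path's end. The bond orders of this pair are an N5-H5 bond order of 0.64 in the transition structure and an O11-H5 bond order of 0.23.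

Two bonds that hold no moving proton also deserve a look. C3-O11 and O4-C8 appear with a C3-O11 bond order of 1.22 and an O4-C8 bond order of 1.33.

Now H1. Its bond to N1 has N1-H1 of length 1.05 Å at the start of the path. The saddle point has N1-H1 measuring 1.33 Å in the transition structure and an N1-H1 bond order of 0.39. In the products, the former H1 sits on O4 with H1-O4 at 1.00 Å in the path's last minimum. The saddle point has an H1-O4 bond order of 0.48 in the transition structure and an H1-O4 distance of 1.18 Å in the transition structure. The forecast of 1.50 Å for H1-O4 proved 0.32 Å too long. The guess that H5 would move first, with H1 still mostly on N1, did not hold, as H1 is further along at the saddle point. The potential approximates ωB97M-V with def2-TZVPD. To agree with DFT on similar steps, the energy of the saddle point was lowered by three tenths of a kcal/mol.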